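`CO[C:7]1=[CH:8][C@H:1]2[C:2](=O)[O:3][C@@H:4]1[C:6](C)=[C:9]2Br>>CO[c:7]1[cH:8][cH:1][c:9](Br)[c:6](C)[cH:4]1.O=[C:2]=[O:3]`

`C[C:6]1=[C:9](Br)[C@@H:1]2[C:2](=O)[O:3][C@H:4]1[C:7](C(F)(F)F)=[CH:8]2>>O=[C:2]=[O:3].C[c:6]1[cH:4][c:7](C(F)(F)F)[cH:8][cH:1][c:9]1Br`

As drawn, from left to right, either reaction is a retro-Diels-Alder loss of carbon dioxide from the bicyclic adduct of a 2-pyrone and an alkyne.

The single change between the two structures lies on C7: the methoxy member carries a methoxy group there, bound through its oxygen, and the trifluoromethyl member carries a trifluoromethyl group, bound through its carbon. The rest of the drawing is common to the two. Each molecule is a bicyclic frame with C1 and C4 as its bridgehead carbons, each bearing one hydrogen. Three bridges link these carbons. One is the lactone bridge of C2 and O3, with C2 bound to C1 and also carrying a carbonyl oxygen, and O3 bound to C4. The second is the alkene of C8 and C7, with C8 bound to C1 and C7 bound to C4. The third is the alkene of C9 and C6, with C9 bound to C1 and bearing bromine, and C6 bound to C4 and bearing a methyl group.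

Two bonds break, C1-C2 and C4-O3, and no new bond joins atoms that were separate. The varied group stands on C7, which is bonded directly to C4, an atom that gives up its bond to O3, and lies two bonds from C1, an atom that gives up its bond to C2. The products are carbon dioxide, made of C2, O3 and the carbonyl oxygen, and a benzene ring of C1, C8, C7, C4, C6 and C9, with bromine on C9, the methyl group on C6, the varied group on C7, and hydrogen on C8, C1 and C4.

A gap is called only where it is larger than 1.0 kcal/mol; the geometries come from the gas phase for both media; the kind of energy and the level stay the same throughout: electronic energy, at B3LYP-D3(BJ)/def2-SVP; the zero of both barriers is the reactant at its lowest located minimum.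

In the gas phase, the methoxy member has a barrier of 17.9 kcal/mol and the trifluoromethyl member one of 16.6 kcal/mol: the trifluoromethyl member has the lower barrier, by 1.3 kcal/mol.

The barriers in a conductor-like polarizable continuum model of toluene are 17.1 kcal/mol for the methoxy member and 16.2 kcal/mol for the trifluoromethyl member, a gap of 0.9 kcal/mol: too close to call.

The barriers move by -0.8 kcal/mol for the methoxy member and by -0.4 kcal/mol for the trifluoromethyl member between the gas phase and the conductor-like model of toluene; the trifluoromethyl member's barrier less the methoxy member's makes a gap of -1.3 kcal/mol before the change and of -0.9 kcal/mol after, a move of 0.4 kcal/mol.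

For the 329 pairs counted in this class, which 247 reactions make up, the same change of medium moves a barrier by 0.5 kcal/mol in the median and a pair's gap by 0.2 kcal/mol, sizes without sign; eight of ten gaps move by 0.4 kcal/mol or less; of the 129 pairs whose gap is called in the gas phase, the order in the conductor-like model of toluene is the same in 115, the reverse in none and too close to call in 14; the class's count takes in this pair too.

When a further pair of the class is taken up, what the gap is in the gas phase serves as the estimate in the conductor-like model of toluene, and eight of ten stay within 0.4 kcal/mol of that; the barriers themselves move at least twice as far: 0.5 kcal/mol in the median against 0.2 kcal/mol; the 0.4 kcal/mol comes from the spread of the gaps' moves and says nothing of the error of the continuum model.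

For this pair the gap's move is 0.4 kcal/mol: within the 0.4 kcal/mol that covers eight cases of ten; and the order that is called in the gas phase cannot be called in the conductor-like model of toluene.

How often such an estimate holds was counted on some computed cases of the class; for further cases it may hold less often.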